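Given `c1csc(/[CH:6]=[CH:4]/[CH:8]=[CH2:1])c1` and `C=CC(=O)[CH:5]=[CH2:9]`, the bonds to be made run from C1 and C6 of the diene to C5 and C9 of the divinyl ketone, and nothing is broken outright. Whichever way the new bonds pair up, C1-C8, C4-C6 and C9-C5 each drop to a single bond and C8-C4 rises to a double bond. The thiophene ring stands on C6 and the carbonyl group on C5, while C1 and C9 are methylene ends.

That leaves two pairings. In `c1csc(/[CH:6]=[CH:4]/[CH:8]=[CH2:1])c1.C=CC(=O)[CH:5]=[CH2:9]>>C=CC(=O)[C@@H:5]1[C@@H:6](c2cccs2)[CH:4]=[CH:8][CH2:1][CH2:9]1`, C1-C9 and C6-C5 form, C5 and C6 are neighbours in the new ring of six atoms, and the name is ortho. In `c1csc(/[CH:6]=[CH:4]/[CH:8]=[CH2:1])c1.C=CC(=O)[CH:5]=[CH2:9]>>C=CC(=O)[C@@H:5]1[CH2:1][CH:8]=[CH:4][C@@H:6](c2cccs2)[CH2:9]1`, C1-C5 and C6-C9 form, C9 stands between C5 and C6 in the ring, and the name is meta. Each pairing goes by two further names with its new bonds unchanged: exo ortho leads to `C=CC(=O)[C@H:5]1[CH2:9][CH2:1][CH:8]=[CH:4][C@@H:6]1c1cccs1`, exo meta to `C=CC(=O)[C@@H:5]1[CH2:1][CH:8]=[CH:4][C@@H:6](c2cccs2)[CH2:9]1`, endo ortho to `C=CC(=O)[C@H:5]1[CH2:9][CH2:1][CH:8]=[CH:4][C@H:6]1c1cccs1` and endo meta to `C=CC(=O)[C@H:5]1[CH2:1][CH:8]=[CH:4][C@@H:6](c2cccs2)[CH2:9]1`. In all four, the reacting atoms form a ring of six atoms at the transition state, and the carbonyl group on C5 is s-cis.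

Three questions are open. Does the pairing bear on the barrier? Does the exo or endo name bear on it? And how far has each new bond come when the transition state is reached?

Throughout, the charges are IAO charges and the bond orders are of Wiberg's kind, in the IAO basis, at B3LYP-D3(BJ)/def2-SVP. Take the two exo paths. C1-C9 has made 47% of its change in bond order at the transition state of the exo ortho path, while C6-C5 has made 17% of its change in bond order. In the meta pairing, C1-C5 has made 33% of its change in bond order at the transition state of the exo meta path, while C6-C9 has made 42% of its change in bond order. The two endo paths carry their own values. C1-C9 has made 48% of its change in bond order at the transition state of the endo ortho path, while C6-C5 has made 15% of its change in bond order. In the meta pairing, C1-C5 has made 33% of its change in bond order at the transition state of the endo meta path, while C6-C9 has made 43% of its change in bond order.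

How high does each path stand over the common zero? Energies are given in electronic energy at ωB97M-V/def2-TZVP//B3LYP-D3(BJ)/def2-SVP in the gas phase and a barrier is counted from the separated molecules, unless something else is named. Now the four barriers. In rising order of the barrier in electronic energy above the separated molecules at ωB97M-V/def2-TZVP//B3LYP-D3(BJ)/def2-SVP in the gas phase: the endo ortho path, 12.5 kcal/mol, and the exo ortho path, 13.1 kcal/mol, about the same; the endo meta path, 15.4 kcal/mol, and the exo meta path, 15.7 kcal/mol, about the same. Within the ortho pairing, the barrier in electronic energy above the separated molecules at ωB97M-V/def2-TZVP//B3LYP-D3(BJ)/def2-SVP in the gas phase of the endo ortho path and that of the exo ortho path lie 0.6 kcal/mol apart, which counts as about the same. For that pair, the endo ortho path and the exo ortho path lie too close to name a winner. Between the two endo paths, the barrier in electronic energy above the separated molecules at ωB97M-V/def2-TZVP//B3LYP-D3(BJ)/def2-SVP in the gas phase of the endo ortho path lies 2.9 kcal/mol below that of the endo meta path. Across the four, the calculation shows a range of 3.2 kcal/mol between the lowest and the highest value of the barrier in electronic energy above the separated molecules at ωB97M-V/def2-TZVP//B3LYP-D3(BJ)/def2-SVP in the gas phase in the series.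

What of the two new bonds in the ortho pairing? C1-C9 is further along than C6-C5 at the transition state of the exo ortho path, and at the transition state of the endo ortho path, C6-C5 is less advanced than C1-C9. And where do the transition states stand along their paths? The transition state is early in all four paths.

The charges of the two carbons of the ketone's reacting double bond can be set side by side. One pair is C5 with a charge of -0.21 e at the transition state of the exo ortho path beside C9 with a charge of -0.22 e. The meta pairing shows C5 with a charge of -0.19 e at the transition state of the exo meta path beside C9 with a charge of -0.24 e. Another pair is C5 with a charge of -0.20 e at the transition state of the endo ortho path beside C9 with a charge of -0.22 e. The remaining path shows C5 with a charge of -0.18 e at the transition state of the endo meta path beside C9 with a charge of -0.25 e.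

The closed rings come next, each with its own figure. The calculation shows a reaction energy on the exo ortho path of -43.6 kcal/mol in electronic energy between the separate, relaxed molecules of the two sides at ωB97M-V/def2-TZVP//B3LYP-D3(BJ)/def2-SVP in the gas phase. Beside it stands a reaction energy on the exo meta path of -44.6 kcal/mol in electronic energy between the separate, relaxed molecules of the two sides at ωB97M-V/def2-TZVP//B3LYP-D3(BJ)/def2-SVP in the gas phase. Then comes a reaction energy on the endo ortho path of -42.5 kcal/mol in electronic energy between the separate, relaxed molecules of the two sides at ωB97M-V/def2-TZVP//B3LYP-D3(BJ)/def2-SVP in the gas phase. There is also a reaction energy on the endo meta path of -42.8 kcal/mol in electronic energy between the separate, relaxed molecules of the two sides at ωB97M-V/def2-TZVP//B3LYP-D3(BJ)/def2-SVP in the gas phase.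

The four saddle points carry a second set of barriers as well, for the reader to lay beside the ones above. Among them is a 5.1 kcal/mol barrier in electronic energy above the separated molecules at B3LYP-D3(BJ)/def2-SVP in the gas phase on the exo ortho path. Beside it stands a 10.4 kcal/mol barrier in electronic energy above the separated molecules at B3LYP-D3(BJ)/def2-SVP in the gas phase on the exo meta path. Then comes a 4.3 kcal/mol barrier in electronic energy above the separated molecules at B3LYP-D3(BJ)/def2-SVP in the gas phase on the endo ortho path. The set closes with a 10.1 kcal/mol barrier in electronic energy above the separated molecules at B3LYP-D3(BJ)/def2-SVP in the gas phase on the endo meta path.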